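The question is which bonds change along the step `CC[C:8](=[O:1])/[CH:2]=[C:9](/C)[O:3][C:7](=O)c1cccc(F)c1>>CC/[C:8]([O:1][C:7](=O)c1cccc(F)c1)=[CH:2]/[C:9](C)=[O:3]`, in what sequence, and at what cost. C7 carries a carbonyl oxygen and a fluorophenyl ring. O3 is bonded to C7 and to C9. C9 carries a methyl group and is doubly bonded to C2. C2 bears one hydrogen and is joined to C8, which carries an ethyl group and a double bond to O1. As drawn, O1-C7 forms and O3-C7 breaks. C8-C2 rises to a double bond and C9-O3 rises to a double bond, while O1-C8 drops to a single bond and C2-C9 drops to a single bond.

As drawn, from left to right, this step is a 1,5-shift of an acyl group between the two oxygens of an enol ester of a 1,3-dicarbonyl compound. Throughout, by bond order is meant the Wiberg bond order in the IAO basis.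

The forecaster reasoned that the ethyl end and the methyl end were nearly equivalent. The transition state should therefore be central. The forecaster argued that the natural mode at the carbonyl carbon C7 would be nucleophilic attack by O1. The forecaster concluded that O1-C7 would change before O3-C7. The forecaster expected no discrete tetrahedral intermediate, so the path should run through a single transition state in one stage. The forecaster thought that the loss of conjugation at C7 would add to the barrier.

For the numbers that come next, energies are given in electronic energy at B3LYP-D3(BJ)/def2-SVP in the gas phase, unless something else is named, and a barrier is counted from the minimum at the reactant end of the path. For O1-C7 and O3-C7, at 26% of the stretch of the path in which the bonds change the electronic energy at B3LYP-D3(BJ)/def2-SVP in the gas phase is 8.8 kcal/mol above the minimum at the reactant end of the path, with O1-C7 at 2.07 Å (bond order 0.16), O3-C7 at 1.45 Å (0.84).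

Where does the transition state lie? The transition state lies at 50% of the stretch of the path in which the bonds change. Concerning its position, the blind forecast that the transition state would be central holds: judged by how far the bond changes have come, the transition state is central.

Do O1-C7 and O3-C7 change together or one after the other? The forecast that O1-C7 would change before O3-C7 along the path does not hold: along the path O1-C7 and O3-C7 change together. At the transition state, O1-C7 and O3-C7 are about equally far along. O1-C7 is half changed at 50% of the stretch of the path in which the bonds change, and O3-C7 is half changed at 51% of that stretch.

How many stages does the path have? The blind forecast that the path would run in one stage holds: the path runs in one stage.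

How high is the transition state? The saddle point has a barrier in electronic energy above the minimum at the reactant end of the path at B3LYP-D3(BJ)/def2-SVP in the gas phase that comes to 15.1 kcal/mol. Beside it stands a barrier in electronic energy above the minimum at the reactant end of the path at ωB97M-V/def2-TZVP//B3LYP-D3(BJ)/def2-SVP in the gas phase that comes to 15.9 kcal/mol. The blind forecast of 25.0 kcal/mol for the barrier in electronic energy above the minimum at the reactant end of the path at B3LYP-D3(BJ)/def2-SVP in the gas phase lies 9.9 kcal/mol over the calculated value.

Turning again to O1-C7 and O3-C7, at 98% of the stretch of the path in which the bonds change the electronic energy at B3LYP-D3(BJ)/def2-SVP in the gas phase is 4.0 kcal/mol above the minimum at the reactant end of the path, with O1-C7 at 1.41 Å (bond order 0.92), O3-C7 at 2.35 Å (0.06). At 98% of that stretch the path is not yet at its end: the energy there lies 3.5 kcal/mol above the minimum at the product end of the path. The calculation gives a reaction energy in electronic energy between the minima at the two ends of the path at B3LYP-D3(BJ)/def2-SVP in the gas phase that comes to 0.5 kcal/mol.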